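`CC(C)[C:3]#[N+:7][O-:4].FC(F)(F)[C:6]#[CH:8]`

An isopropyl group sits on C3, the carbon end of the nitrile oxide `CC(C)[C:3]#[N+:7][O-:4]`, whose other end is O4, with N7 between them. The alkyne partner has hydrogen on its terminal carbon C8 and one group on C6: a trifluoromethyl group in `C#CC(F)(F)F`, a 2-pyridyl ring in `C#Cc1ccccn1`. The two members, drawn with their labels, are `CC(C)[C:3]#[N+:7][O-:4].FC(F)(F)[C:6]#[CH:8]>>CC(C)[c:3]1[n:7][o:4][cH:8][c:6]1C(F)(F)F` and `CC(C)[C:3]#[N+:7][O-:4].c1ccc([C:6]#[CH:8])nc1>>CC(C)[c:3]1[n:7][o:4][cH:8][c:6]1-c1ccccn1`. They differ in that one group alone. Two bonds form, C3-C6 and O4-C8, and the atoms C3, N7, O4, C8 and C6 close a ring of five. The varied group stands directly on C6, an atom that gains a bond, and the new bond at C6 runs to the carbon that bears the isopropyl group.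

From the structures, the forecaster reasoned that the occupied orbital of the dipole and the empty orbital of the alkyne would carry the main interaction. An electron-poor alkyne should therefore react fastest with this dipole. The trifluoromethyl group was thought to pull the empty orbital down sharply by induction. It would add no conjugation that had to be sacrificed at the transition state. The 2-pyridyl ring was thought to withdraw more weakly in that inductive sense. The forecaster argued that its conjugation with the triple bond would stabilize the separated alkyne and would be partly given up as C6 bent away from linear. That loss should appear as extra distortion cost. The forecaster concluded that the trifluoromethyl member would have the lower barrier, and it guessed a size for the gap.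

What follows is electronic energy at ωB97M-V/def2-TZVP on geometries from B3LYP-D3(BJ)/def2-SVP in the gas phase, with each barrier counted from the separated molecules, wherever nothing else is named. On the order of the two members, the blind forecast that the trifluoromethyl member would have the lower barrier holds: the barrier in electronic energy above the separated molecules at ωB97M-V/def2-TZVP//B3LYP-D3(BJ)/def2-SVP in the gas phase for the 2-pyridyl member, 11.8 kcal/mol, is higher than that for the trifluoromethyl member, 9.5 kcal/mol. The blind forecast of 3.0 kcal/mol for the gap by which the trifluoromethyl member would lie below the other, both barriers taken in electronic energy above the separated molecules at ωB97M-V/def2-TZVP//B3LYP-D3(BJ)/def2-SVP in the gas phase, came out 0.7 kcal/mol too large, which counts as a hit. Read from one member to the other, the barrier in electronic energy above the separated molecules at ωB97M-V/def2-TZVP//B3LYP-D3(BJ)/def2-SVP in the gas phase of the 2-pyridyl member lies 2.3 kcal/mol above that of the trifluoromethyl member.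

In each member the reacting atoms form a ring of five at the transition state. The bonds come next, one at a time, and the bond orders are of Wiberg's kind, in the IAO basis, at B3LYP-D3(BJ)/def2-SVP. The bond to ask about is C3-C6, which reaches the carbon carrying the varied group; O4-C8 closes at C8, one atom further from it. At the transition state of the trifluoromethyl member, C3-C6 and O4-C8 are about equally far along, and at the transition state of the 2-pyridyl member, C3-C6 and O4-C8 are about equally far along. The transition state is early in both members. Across the pair, the two members are about the same in the C3-C6 distance, the O4-C8 distance, the mean share of their change in bond order that the two forming bonds have made and the synchronicity, all at the transition state. Where the step ends, the reaction energy in electronic energy between the separate, relaxed molecules of the two sides at ωB97M-V/def2-TZVP//B3LYP-D3(BJ)/def2-SVP in the gas phase for the trifluoromethyl member, -89.6 kcal/mol, is lower than that for the 2-pyridyl member, -85.3 kcal/mol. Finally, the barrier in electronic energy above the separated molecules at B3LYP-D3(BJ)/def2-SVP in the gas phase for the 2-pyridyl member, 7.5 kcal/mol, is higher than that for the trifluoromethyl member, 4.7 kcal/mol.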